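`CC1(C(=O)C(F)(F)F)CC[C:3](=[O+:7][O-:4])CC1`

C3 is the reacting carbon, a ring atom bearing no hydrogen: its neighbours are two ring methylene carbons and O7. O7 carries a formal positive charge and is drawn double-bonded to C3; O4, with a formal negative charge, is terminal and attached to O7 alone. The ring is six-membered, and the carbon across it from the oxygen-bearing position is quaternary, with a methyl group and a trifluoroacetyl group on it. The reaction as drawn is `CC1(C(=O)C(F)(F)F)CC[C:3](=[O+:7][O-:4])CC1>>CC1(C(=O)C(F)(F)F)CC[C:3]2(CC1)[O:7][O:4]2`. As drawn, from left to right, this step is a closure of a carbonyl oxide to a dioxirane. C3-O4 forms, and C3-O7 drops to a single bond. O4 stays attached to O7, and both formal charges are gone from the product. The product as drawn has a three-membered ring of one carbon and two oxygens, spiro-fused to the six-membered ring. The methyl group, the trifluoroacetyl group and the ring carbons other than C3 keep their bonds.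

How high is the barrier on the way to this product, what energy separates the two ends of the step, and how far do these numbers differ from one level to the next? The saddle point and the minima on both sides were optimised at B3LYP-D3(BJ)/def2-SVP; each further level is a single point on those geometries. The level is B3LYP-D3(BJ)/def2-SVP in the gas phase, the energies are given in electronic energy and a barrier is counted from the reactant at its lowest located minimum, unless something else is named. The calculation finds a 25.7 kcal/mol barrier at B3LYP-D3(BJ)/def2-SVP in the gas phase, in electronic energy, above the reactant at its lowest located minimum. The balance of the step is a reaction energy of -19.1 kcal/mol at B3LYP-D3(BJ)/def2-SVP in the gas phase, in electronic energy, between the reactant and the product, each at its lowest located minimum.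

The first single point yields a 24.8 kcal/mol barrier at B3LYP/6-31G(d)//B3LYP-D3(BJ)/def2-SVP in the gas phase, in electronic energy, above the reactant at its lowest located minimum. For the two ends of the step it yields a reaction energy of -20.2 kcal/mol at B3LYP/6-31G(d)//B3LYP-D3(BJ)/def2-SVP in the gas phase, in electronic energy, between the reactant and the product, each at its lowest located minimum. Going from B3LYP-D3(BJ)/def2-SVP to B3LYP/6-31G(d)//B3LYP-D3(BJ)/def2-SVP, in electronic energy in the gas phase, moves the barrier, counted from the reactant at its lowest located minimum, by 0.9 kcal/mol: the two values count as about the same.

The next two levels differ from the geometry's own level in functional and in basis set alike. The second single point brings a 25.0 kcal/mol barrier at M06-2X/6-311+G(d,p)//B3LYP-D3(BJ)/def2-SVP in the gas phase, in electronic energy, above the reactant at its lowest located minimum. Its balance for the step is a reaction energy of -25.2 kcal/mol at M06-2X/6-311+G(d,p)//B3LYP-D3(BJ)/def2-SVP in the gas phase, in electronic energy, between the reactant and the product, each at its lowest located minimum. Going from B3LYP-D3(BJ)/def2-SVP to M06-2X/6-311+G(d,p)//B3LYP-D3(BJ)/def2-SVP, in electronic energy in the gas phase, moves the barrier, counted from the reactant at its lowest located minimum, by 0.7 kcal/mol: the two values count as about the same. The third single point brings a 22.2 kcal/mol barrier at ωB97M-V/def2-TZVP//B3LYP-D3(BJ)/def2-SVP in the gas phase, in electronic energy, above the reactant at its lowest located minimum. Its balance for the step is a reaction energy of -24.3 kcal/mol at ωB97M-V/def2-TZVP//B3LYP-D3(BJ)/def2-SVP in the gas phase, in electronic energy, between the reactant and the product, each at its lowest located minimum. Going from B3LYP-D3(BJ)/def2-SVP to ωB97M-V/def2-TZVP//B3LYP-D3(BJ)/def2-SVP, in electronic energy in the gas phase, lowers the barrier, counted from the reactant at its lowest located minimum, by 3.5 kcal/mol.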